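`C[CH:5]([OH:4])[C:2](=O)[O:6][CH:3]=[O:10]`

Let me list the bonds. C5-C2 breaks. O4-H4 breaks. C2-C3 forms. O10-H4 forms. I start from `C[CH:5]([OH:4])[C:2](=O)[O:6][CH:3]=[O:10]`. C5 carries a methyl group, the hydroxyl oxygen O4 with H4, and the carbonyl carbon C2. C2 is joined through O6 to the formyl carbon C3, and C3 bears O10 by a double bond.

What leaves? Once H4 is gone from O4 and C2 is gone from C5, C5-O4 rises to a double bond. That fragment is `CC=O`. I commit to that.

What stays? C2 and C3 are both attached to O6 already, so the new link between them closes a three-membered ring in `O=[C:2]1[O:6][CH:3]1[OH:10]`. H4 ends up on O10. C3-O10 drops to a single bond. The whole step is `C[CH:5]([OH:4])[C:2](=O)[O:6][CH:3]=[O:10]>>C[CH:5]=[O:4].O=[C:2]1[O:6][CH:3]1[OH:10]`.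

Now the saddle point. Six of the seven named atoms form a ring there, and one bond that changes only in its computed order, not in the drawing, lies outside it. I note this and move on.

Next I need energies, and a convention for them. I fix it once: unless something else is named, an energy here is an electronic energy at B3LYP-D3(BJ)/def2-SVP in the gas phase, and a barrier is counted from the minimum at the reactant end of the path. The saddle point and the minima on both sides were optimised at B3LYP-D3(BJ)/def2-SVP. Every other level is a single point on those geometries.

My questions are these. How high is the barrier at the level of the geometries? What does each of the other levels give for it? How far does each number stand from the starting one?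

I take the starting level. For this step the calculation finds a barrier of 72.5 kcal/mol in electronic energy above the minimum at the reactant end of the path at B3LYP-D3(BJ)/def2-SVP in the gas phase. The other end of the path comes with a reaction energy in electronic energy between the minima at the two ends of the path at B3LYP-D3(BJ)/def2-SVP in the gas phase that comes to 30.1 kcal/mol.

Now the other levels by name, one at a time. The single points yield a barrier of 72.8 kcal/mol in electronic energy above the minimum at the reactant end of the path at B3LYP/def2-SVP//B3LYP-D3(BJ)/def2-SVP in the gas phase. As for the shift, set against B3LYP-D3(BJ)/def2-SVP, B3LYP/def2-SVP//B3LYP-D3(BJ)/def2-SVP moves the barrier, counted from the minimum at the reactant end of the path, by 0.4 kcal/mol, which counts as about the same, both in electronic energy in the gas phase.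

I move to the next one. Here the computed result is a barrier of 74.1 kcal/mol in electronic energy above the minimum at the reactant end of the path at M06-2X/def2-TZVP//B3LYP-D3(BJ)/def2-SVP in the gas phase. Set against B3LYP-D3(BJ)/def2-SVP, M06-2X/def2-TZVP//B3LYP-D3(BJ)/def2-SVP raises the barrier, counted from the minimum at the reactant end of the path, by 1.7 kcal/mol, both in electronic energy in the gas phase. With it comes a reaction energy in electronic energy between the minima at the two ends of the path at M06-2X/def2-TZVP//B3LYP-D3(BJ)/def2-SVP in the gas phase that comes to 32.4 kcal/mol.

One is left. On the same geometries I get a barrier of 75.0 kcal/mol in electronic energy above the minimum at the reactant end of the path at ωB97M-V/def2-TZVP//B3LYP-D3(BJ)/def2-SVP in the gas phase. For the two ends there is a reaction energy in electronic energy between the minima at the two ends of the path at ωB97M-V/def2-TZVP//B3LYP-D3(BJ)/def2-SVP in the gas phase that comes to 30.5 kcal/mol. Set against B3LYP-D3(BJ)/def2-SVP, ωB97M-V/def2-TZVP//B3LYP-D3(BJ)/def2-SVP raises the barrier, counted from the minimum at the reactant end of the path, by 2.5 kcal/mol, both in electronic energy in the gas phase.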